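One change only: the alkyne carries a 3-furyl ring in `C#CCc1ccoc1` and a methoxycarbonyloxy group in `C#CCOC(=O)OC`. Both share the azide `C[Si](C)(C)N=[N+]=[N-]`. The reaction as drawn for the 3-furyl member is `C[Si](C)(C)[N:7]=[N+:8]=[N-:5].c1cc(C[C:3]#[CH:4])co1>>C[Si](C)(C)[n:7]1[n:8][n:5][c:3](Cc2ccoc2)[cH:4]1`, and the methoxycarbonyloxy member carries the same labels on its reacting atoms.

Reading the drawing: N7 is the nitrogen holding the silicon, N8 is the middle nitrogen and N5 is the terminal one. C4 is the terminal alkyne carbon with its hydrogen, and C3 is the alkyne carbon bonded to the methylene. Two bonds form, N7-C4 and N5-C3. The product is a five-membered ring with three nitrogens and two carbons, and the silyl group stays on N7.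

Now the position of the change. The varied group hangs on the methylene carbon bonded to C3, so it stands one atom off a carbon that gains a bond. It touches neither C4 nor the azide.

Open questions for these notes. What does the swap do to the barrier? Does N5-C3, the new bond nearest the group, differ between the members, or does N7-C4? How evenly do the two new bonds develop in each member? Where does the step end?

Conventions before any numbers: here the level is ωB97M-V/def2-TZVP//B3LYP-D3(BJ)/def2-SVP in the gas phase, energies are told in electronic energy and a barrier is measured from the complex of the two partners, save where something else is named. For progress along a bond, the bond orders are of Wiberg's kind, in the IAO basis, at B3LYP-D3(BJ)/def2-SVP.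

Barrier next. From the methoxycarbonyloxy member to the 3-furyl member the barrier in electronic energy above the complex of the two partners at ωB97M-V/def2-TZVP//B3LYP-D3(BJ)/def2-SVP in the gas phase goes up by 1.9 kcal/mol, from 26.3 kcal/mol to 28.2 kcal/mol.

On to the transition states, where the reacting atoms form a ring of five atoms in both members. Take N5-C3, the new bond on C3. The two members are about the same in the N5-C3 distance, the share of its change in bond order that N7-C4 has made and the share of its change in bond order that N5-C3 has made, all at the transition state.

Now N7-C4, the new bond on the terminal carbon. N7-C4 at the transition state of the methoxycarbonyloxy member, 2.12 Å, is shorter than that bond at the transition state of the 3-furyl member, 2.16 Å.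

Within each member, how do the two new bonds compare? N7-C4 at the transition state of the methoxycarbonyloxy member, 2.12 Å, is shorter than N5-C3, 2.19 Å, and N7-C4 and N5-C3 are about equally far along at the transition state of the methoxycarbonyloxy member. For the other member, N7-C4 at the transition state of the 3-furyl member, 2.16 Å, and N5-C3, 2.17 Å, are about the same, and N7-C4 and N5-C3 are about equally far along at the transition state of the 3-furyl member.

Position on the path: the transition state is early in both members.

Now the far end of the path, the finished ring. The reaction energy in electronic energy between the minima at the two ends of the path at ωB97M-V/def2-TZVP//B3LYP-D3(BJ)/def2-SVP in the gas phase for the methoxycarbonyloxy member, -62.8 kcal/mol, and that for the 3-furyl member, -62.6 kcal/mol, are about the same.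

One more pair of numbers to keep beside the barriers above. The calculation has a barrier for the methoxycarbonyloxy member of 24.6 kcal/mol in electronic energy above the complex of the two partners at B3LYP-D3(BJ)/def2-SVP in the gas phase. Beside it stands a barrier for the 3-furyl member of 25.9 kcal/mol in electronic energy above the complex of the two partners at B3LYP-D3(BJ)/def2-SVP in the gas phase.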